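Start with the drawing, `C/[N:8]=[C:9](\CC#N)[O:6][C:4](C)=O>>C[N:8]([C:9](CC#N)=[O:6])[C:4](C)=O`, and with what sits around the reacting atoms. On the left, N8 carries a methyl group and is double-bonded to C9. C9 also carries a cyanomethyl group and is singly bonded to O6, and O6 holds the acetyl group through its carbonyl carbon C4. Reading across to the right, the N8-C4 bond forms and the O6-C4 bond breaks, so the acetyl group moves from O6 to N8. C9-O6 rises to a double bond, and C9-N8 drops to a single bond.

As drawn, from left to right, this step is a Mumm rearrangement.

The forecaster pictured C4 caught between O6 and N8 in an awkward transition state. It reasoned that N8 would have to reach C4 at an acute angle while the bond to O6 stretched. The forecaster argued that the gas phase would offer little charge separation to ease this. It reasoned that the cyanomethyl group would weaken N8 as a nucleophile and help O6 as it left. The forecaster judged that these two effects would roughly cancel. The forecaster expected a barrier above that of typical addition steps and below bond homolysis. For the overall change, the forecaster reasoned that two carbonyl groups on one nitrogen should be much more stable than the reactant. It also reasoned that a carbon-oxygen double bond at O6 would form at the expense of a carbon-nitrogen double bond. It expected the step to give off energy on balance.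

Energies are given in electronic energy at ωB97M-V/def2-TZVP//B3LYP-D3(BJ)/def2-SVP in the gas phase, unless something else is named, and a barrier is counted from the reactant at its lowest located minimum. The calculation finds a barrier in electronic energy above the reactant at its lowest located minimum at ωB97M-V/def2-TZVP//B3LYP-D3(BJ)/def2-SVP in the gas phase that comes to 21.2 kcal/mol. The blind forecast of 31.0 kcal/mol for the barrier in electronic energy above the reactant at its lowest located minimum at ωB97M-V/def2-TZVP//B3LYP-D3(BJ)/def2-SVP in the gas phase came out 9.8 kcal/mol too high.

A chemist planning a reaction will want to know what that figure becomes once the molecule's vibrations count. Zero-point energy comes in next, and the saddle point now shows a barrier in electronic energy with zero-point energy above the reactant at its lowest located minimum at ωB97M-V/def2-TZVP//B3LYP-D3(BJ)/def2-SVP in the gas phase that comes to 20.5 kcal/mol. The enthalpy of activation is the heat that must be put in to bring the reactant to the saddle point, zero-point and thermal motion included. For that quantity the computed value is a barrier in enthalpy above the reactant at its lowest located minimum at ωB97M-V/def2-TZVP//B3LYP-D3(BJ)/def2-SVP in the gas phase that comes to 20.2 kcal/mol. Going from electronic energy to enthalpy at B3LYP-D3(BJ)/def2-SVP in the gas phase moves the barrier, counted from the reactant at its lowest located minimum, by 1.0 kcal/mol, which counts as about the same. The harmonic treatment brings a barrier in free energy (harmonic, 1 atm) above the reactant at its lowest located minimum at ωB97M-V/def2-TZVP//B3LYP-D3(BJ)/def2-SVP in the gas phase that comes to 20.9 kcal/mol. Handling the low modes separately gives a barrier in free energy (low modes after Grimme, 1 atm) above the reactant at its lowest located minimum at ωB97M-V/def2-TZVP//B3LYP-D3(BJ)/def2-SVP in the gas phase that comes to 20.8 kcal/mol. A change of standard state leaves the harmonic figure as a barrier in free energy (harmonic, 1 M) above the reactant at its lowest located minimum at ωB97M-V/def2-TZVP//B3LYP-D3(BJ)/def2-SVP in the gas phase that comes to 20.9 kcal/mol. The low-mode treatment at that standard state ends on a barrier in free energy (low modes after Grimme, 1 M) above the reactant at its lowest located minimum at ωB97M-V/def2-TZVP//B3LYP-D3(BJ)/def2-SVP in the gas phase that comes to 20.8 kcal/mol.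

Now for where the step leads. The path ends with a reaction energy in electronic energy between the minima at the two ends of the path at B3LYP-D3(BJ)/def2-SVP in the gas phase that comes to -20.7 kcal/mol. The path also shows a reaction energy in electronic energy between the minima at the two ends of the path at ωB97M-V/def2-TZVP//B3LYP-D3(BJ)/def2-SVP in the gas phase that comes to -18.0 kcal/mol. The two sides have a reaction energy in electronic energy between the separate, relaxed molecules of the two sides at ωB97M-V/def2-TZVP//B3LYP-D3(BJ)/def2-SVP in the gas phase that comes to -16.3 kcal/mol. The blind forecast of -20.0 kcal/mol for the reaction energy in electronic energy between the separate, relaxed molecules of the two sides at ωB97M-V/def2-TZVP//B3LYP-D3(BJ)/def2-SVP in the gas phase came out 3.7 kcal/mol too low.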